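Student: Take `CC(=O)[N-:3][N+:6](C)=[CH2:7].C/[CH:5]=[CH:4]\OC(F)(F)F>>CC(=O)[N:3]1[N:6](C)[CH2:7][C@@H:5](C)[C@H:4]1OC(F)(F)F`: how far does its barrier differ from one level of theory to another?

Tutor: Let us start with the bonds. Two bonds have to be made, C7-C5 and N3-C4, and nothing on the drawing breaks outright. C7-N6 drops to a single bond, and C5-C4 drops to a single bond. Now look at the atoms that carry these changes. C7 is the methylene end, bonded to N6, and N6 also bears a methyl group. N3 bears the acetyl group. On the alkene, C5 bears a methyl group and C4 bears the trifluoromethoxy group. The product holds a five-membered ring of N3, N6, C7, C5 and C4.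

The step drawn here, read from left to right, is a 1,3-dipolar cycloaddition of an azomethine imine to an alkene.

The calculation locates an endo saddle point. That structure and the minima on both sides were optimised at B3LYP-D3(BJ)/def2-SVP, and each other level is a single point on those geometries. How high is the barrier, then, and how far does it differ from level to level? What becomes of the reaction energy? The setting, unless another is named: electronic energy, B3LYP-D3(BJ)/def2-SVP, the gas phase, with a barrier measured from the separated molecules.

We take the shifts one level at a time, one functional after another. To begin, in electronic energy in the gas phase, the change from B3LYP-D3(BJ)/def2-SVP to B3LYP/6-31G(d)//B3LYP-D3(BJ)/def2-SVP raises the barrier, counted from the separated molecules, by 10.4 kcal/mol. Next, in electronic energy in the gas phase, the change from B3LYP-D3(BJ)/def2-SVP to B3LYP/def2-SVP//B3LYP-D3(BJ)/def2-SVP raises the barrier, counted from the separated molecules, by 11.1 kcal/mol. Keeping the same geometries, in electronic energy in the gas phase, the change from B3LYP-D3(BJ)/def2-SVP to B3LYP-D3(BJ)/def2-TZVP//B3LYP-D3(BJ)/def2-SVP raises the barrier, counted from the separated molecules, by 6.2 kcal/mol. Now for another name on the list: in electronic energy in the gas phase, the change from B3LYP-D3(BJ)/def2-SVP to M06-2X/6-31G(d)//B3LYP-D3(BJ)/def2-SVP raises the barrier, counted from the separated molecules, by 1.8 kcal/mol. Finally, in electronic energy in the gas phase, the change from B3LYP-D3(BJ)/def2-SVP to PBE0-D3(BJ)/def2-TZVP//B3LYP-D3(BJ)/def2-SVP raises the barrier, counted from the separated molecules, by 4.4 kcal/mol.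

Now the barriers themselves, in the same order: level after level on the same structures (the saddle point and the minima on both sides, from B3LYP-D3(BJ)/def2-SVP), the barrier in electronic energy above the separated molecules in the gas phase reads 6.4 kcal/mol at B3LYP-D3(BJ)/def2-SVP, 16.8 kcal/mol at B3LYP/6-31G(d), 17.5 kcal/mol at B3LYP/def2-SVP, 12.6 kcal/mol at B3LYP-D3(BJ)/def2-TZVP, 8.2 kcal/mol at M06-2X/6-31G(d) and 10.8 kcal/mol at PBE0-D3(BJ)/def2-TZVP.

The reaction energies come in that order too. The step starts from a reaction energy that comes to -50.0 kcal/mol in electronic energy between the separate, relaxed molecules of the two sides at B3LYP-D3(BJ)/def2-SVP in the gas phase. Next stands a reaction energy that comes to -40.0 kcal/mol in electronic energy between the separate, relaxed molecules of the two sides at B3LYP/6-31G(d)//B3LYP-D3(BJ)/def2-SVP in the gas phase. The calculation then has a reaction energy that comes to -40.5 kcal/mol in electronic energy between the separate, relaxed molecules of the two sides at B3LYP/def2-SVP//B3LYP-D3(BJ)/def2-SVP in the gas phase. After that comes a reaction energy that comes to -40.8 kcal/mol in electronic energy between the separate, relaxed molecules of the two sides at B3LYP-D3(BJ)/def2-TZVP//B3LYP-D3(BJ)/def2-SVP in the gas phase. The next entry is a reaction energy that comes to -55.9 kcal/mol in electronic energy between the separate, relaxed molecules of the two sides at M06-2X/6-31G(d)//B3LYP-D3(BJ)/def2-SVP in the gas phase. Closing the series, we have a reaction energy that comes to -50.9 kcal/mol in electronic energy between the separate, relaxed molecules of the two sides at PBE0-D3(BJ)/def2-TZVP//B3LYP-D3(BJ)/def2-SVP in the gas phase.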